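`CS[C:1]1=[CH:10][C@H:11]2[C:6](=O)[O:2][C@:8]1(c1ccccc1)[CH:3]=[CH:5]2`

You have a phenyl group on C8, a methylthio group on its neighbour C1, and a single hydrogen on C11 in this step: `CS[C:1]1=[CH:10][C@H:11]2[C:6](=O)[O:2][C@:8]1(c1ccccc1)[CH:3]=[CH:5]2>>O=[C:6]=[O:2].CS[c:1]1[c:8](-c2ccccc2)[cH:3][cH:5][cH:11][cH:10]1`.

As drawn, from left to right, this step is a retro-Diels-Alder loss of carbon dioxide from the bicyclic adduct of a 2-pyrone and an alkyne.

What is the molecule on the left? It is a bicyclic cyclic ester in which three bridges join the bridgehead carbons C8 and C11. Two of those bridges are carbon pairs, each with a double bond: C10-C1 and C5-C3. C1 is bonded to C8, and C10 to C11. C3 is bonded to C8, and C5 to C11. The third bridge is the ester: C8 is bonded to the ring oxygen O2, O2 to the carbonyl carbon C6, and C6 to C11.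

And what stands on the right? You find two separate molecules. One is carbon dioxide, made up of C6, O2 and the carbonyl oxygen of the ester. The other is a biphenyl: C1, C10, C11, C5, C3 and C8 make up a benzene ring, and the phenyl group on C8 is the second ring.

Which bonds are gone? Two bonds break, C8-O2 and C11-C6, and these are the two links that tie the ester bridge to the bridgeheads. Which bonds are new? No two atoms are joined on the right that were apart on the left. O2-C6, drawn single on the left, rises to a double bond. On the right, C8 has three neighbours, C1, C3 and the phenyl carbon, and C11 has three neighbours, C10, C5 and its hydrogen.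

Electronic energies in the gas phase are used throughout; one set of geometries, optimised at B3LYP-D3(BJ)/def2-SVP, serves both levels; reaction energies are differences between the separate, relaxed molecules of the two sides.

For this step the calculation gives a reaction energy of -51.2 kcal/mol at B3LYP/def2-SVP and of -45.6 kcal/mol at B3LYP-D3(BJ)/def2-SVP: the reaction energy shifts by +5.6 kcal/mol.

For this class (367 counted steps), the median shift is +5.7 kcal/mol, with eight of ten between +5.4 kcal/mol and +6.4 kcal/mol; this step, one of those counted, lies inside that span.

For a further step in this class, the reaction energy at B3LYP-D3(BJ)/def2-SVP is estimated as the one at B3LYP/def2-SVP plus 5.7 kcal/mol, with a margin of 0.7 kcal/mol, that span's farthest reach from its median; the margin tells how well the one level can stand in for the other in this class, not how accurate either is.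

This step by the rule: -51.2 kcal/mol plus 5.7 kcal/mol comes to -45.5 kcal/mol; at B3LYP-D3(BJ)/def2-SVP the calculation gives -45.6 kcal/mol; 0.1 kcal/mol apart, inside the margin.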